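Which bonds have to be made and broken in `C[C:4]#[N+:8][O-:1].C[C@@H](Br)[CH:3]=[O:5]>>C[C@@H](Br)[C@H:3]1[O:1][N:8]=[C:4](C)[O:5]1`, and how high is the barrier of this step?

The step drawn here, read from left to right, is a 1,3-dipolar cycloaddition of a nitrile oxide to a carbonyl group.

Two bonds have to be made, C4-O5 and O1-C3, and what gives way is multiple bonding: C4-N8 drops to a double bond and O5-C3 drops to a single bond. The nitrile oxide `C[C:4]#[N+:8][O-:1]` carries a methyl group on C4, which is triply bonded to N8; N8 has a formal positive charge and holds O1, which has a formal negative charge. In the aldehyde `C[C@@H](Br)[CH:3]=[O:5]`, the carbonyl carbon C3 bears a hydrogen and a neighbouring stereocentre with a bromine, a methyl group and a hydrogen. New in the product `C[C:4]1=[N:8][O:1][C@H:3]([C@@H](C)Br)[O:5]1` is an uncharged five-membered ring of C3, O1, N8, C4 and O5: C4 now holds O5, and C3, a new stereocentre, holds both O1 and O5.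

On geometries from B3LYP-D3(BJ)/def2-SVP throughout: electronic energies in the gas phase, with barriers from the separated molecules. 8.8 kcal/mol at B3LYP-D3(BJ)/def2-SVP, 10.7 kcal/mol at B3LYP-D3(BJ)/def2-TZVP: this step's barrier moves by +1.9 kcal/mol between the two. The class's own record, 69 steps computed alike: a median move of +2.7 kcal/mol, eight of ten from +1.6 kcal/mol to +3.6 kcal/mol: this step lies inside that span. For a next step of this class computed alike, add the class's median to its barrier at B3LYP-D3(BJ)/def2-SVP and allow 1.1 kcal/mol either way for the barrier at B3LYP-D3(BJ)/def2-TZVP: eight of ten or more of the counted steps lay inside. With nothing added this step's barriers at B3LYP-D3(BJ)/def2-SVP and at B3LYP-D3(BJ)/def2-TZVP lie 1.9 kcal/mol apart; with the median added the sum reads 11.5 kcal/mol and misses by 0.8 kcal/mol: within the allowance. This step belongs to the 69 steps counted.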